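What does the barrier of this step come to in two kinds of calculation, and what do I allow for on a next step of its kind?

Start with what is drawn, the two molecules on the left and the two on the right: `[BH3-:8][NH3+:1].C[C:4](c1ncco1)=[O:6]>>[BH2:8][NH2:1].C[C@H:4](c1ncco1)[OH:6]`. As drawn, from left to right, this step is a transfer of two hydrogens from an amine borane to a carbonyl group.

In the amine borane, a single bond joins boron B8 to nitrogen N1, with a formal negative charge on B8 and a formal positive charge on N1. B8 carries three hydrogens, among them H8, and N1 carries three hydrogens, among them H1. Beyond that one bond, hydrogen is all that sits on either atom. The other molecule is a ketone: C4 is double-bonded to O6 and carries a methyl group and an oxazole ring, joined through the ring carbon that stands between the ring oxygen and the ring nitrogen. That ring has five atoms: three carbons, one nitrogen and one oxygen. None of its bonds changes as drawn.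

On the boron side, B8-H8 breaks and H8-C4 forms, so H8 passes from boron to the carbonyl carbon. On the nitrogen side, H1-N1 breaks and H1-O6 forms, so H1 passes from nitrogen to the carbonyl oxygen. C4-O6 drops to a single bond. B8-N1 is drawn as a single line on both sides.

What is new on the right is an alcohol: C4 now bears the former H8 and a hydroxyl group at O6, beside its methyl group and the ring, and is drawn as a stereocentre of one set configuration. The other product has two hydrogens each on B8 and N1, and it is drawn with no formal charges.

The geometries come from B3LYP-D3(BJ)/def2-SVP; the barriers, electronic energies in the gas phase, count from the complex of the two partners. Counted from the separated molecules this step's barrier at B3LYP-D3(BJ)/def2-SVP is 1.6 kcal/mol: the two first bind to a complex 13.2 kcal/mol below them, and it is from that complex that the climb to the saddle point starts; so the barriers here count from it. Keep basis-set superposition in mind: with a double-zeta basis, partners that sit close use each other's basis functions, so the complex and the saddle point both come out a few kcal/mol too low relative to the separated molecules. This step's barrier is 14.8 kcal/mol at B3LYP-D3(BJ)/def2-SVP and 15.6 kcal/mol at B3LYP-D3(BJ)/def2-TZVP: it moves by +0.8 kcal/mol. For that change the class's median is +1.4 kcal/mol over 155 steps computed alike; eight of ten lie between +0.7 kcal/mol and +1.9 kcal/mol; this step lies inside that span. Add the class's median to a barrier at B3LYP-D3(BJ)/def2-SVP: in eight of ten or more of these steps the sum lay within 0.7 kcal/mol of the barrier at B3LYP-D3(BJ)/def2-TZVP; on a next step of the class allow for as much. For this step the sum is 16.2 kcal/mol and the barrier at B3LYP-D3(BJ)/def2-TZVP 15.6 kcal/mol: 0.6 kcal/mol apart, within the allowance; without the median added the miss is 0.8 kcal/mol; this step is itself among the 155 steps counted.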